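Let us start with what the drawing shows. Here is the reactant, `[H]/N=C(\C[CH:1](C)[CH3:3])[CH:7]=[O:2]`. The aldehyde carbon C7 carries its oxygen O2 and sits next to the imine carbon. From that imine carbon a methylene group runs to C1, which bears H1, one unlabelled methyl group and the methyl carbon C3 with H3. The product is `[H]/N=C(\C[C:1](C)=[CH2:3])[CH2:7][OH:2]`. We see what has to happen between the two drawings. C1-H1 breaks and C7-H1 forms, so this hydrogen travels from carbon to carbon. C3-H3 breaks and O2-H3 forms, so this hydrogen ends on oxygen. C1-C3 rises to a double bond, and C7-O2 drops to a single bond. In effect the isobutyl end hands two hydrogens across to the aldehyde group within the same molecule, leaving an alkene and an alcohol. At the saddle point the reacting atoms C1, H1, C7, O2, H3 and C3 form a ring of six atoms.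

Now we need energies, and a convention for them: unless something else is named, an energy here is an electronic energy at B3LYP-D3(BJ)/def2-SVP in the gas phase, and a barrier is counted from the minimum at the reactant end of the path. The saddle point and the minima on both sides of it were optimised at that level, and every other level we write down is a single point on those geometries. What is open? How high is the barrier for moving two hydrogens in this one step? What do the other two levels give for it? And by how much does each differ from the level of the geometries?

We take the barriers before anything else, writing the level of the geometries at the top of the board and the two others underneath it: on the geometries optimised at B3LYP-D3(BJ)/def2-SVP, the saddle point's and those of the minima on both sides, the barrier in electronic energy above the minimum at the reactant end of the path in the gas phase comes to 63.1 kcal/mol at B3LYP-D3(BJ)/def2-SVP, 67.7 kcal/mol at M06-2X/def2-TZVP and 67.1 kcal/mol at ωB97M-V/def2-TZVP.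

Next we ask where the product minimum lies against the reactant minimum. The path ends with a 14.7 kcal/mol reaction energy in electronic energy between the minima at the two ends of the path at B3LYP-D3(BJ)/def2-SVP in the gas phase. On the next line of the board we write a 10.2 kcal/mol reaction energy in electronic energy between the minima at the two ends of the path at M06-2X/def2-TZVP//B3LYP-D3(BJ)/def2-SVP in the gas phase. Below it stands a 12.1 kcal/mol reaction energy in electronic energy between the minima at the two ends of the path at ωB97M-V/def2-TZVP//B3LYP-D3(BJ)/def2-SVP in the gas phase.

Now the shifts in the barrier, in the same order of levels. Going from B3LYP-D3(BJ)/def2-SVP to M06-2X/def2-TZVP//B3LYP-D3(BJ)/def2-SVP, in electronic energy in the gas phase, raises the barrier, counted from the minimum at the reactant end of the path, by 4.6 kcal/mol. Going from B3LYP-D3(BJ)/def2-SVP to ωB97M-V/def2-TZVP//B3LYP-D3(BJ)/def2-SVP, in electronic energy in the gas phase, raises the barrier, counted from the minimum at the reactant end of the path, by 4.0 kcal/mol.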